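The trifluoromethyl member is drawn as `[CH2:3]=[S+:8][O-:5].C[C:2](C)=[CH:6]C(F)(F)F>>C[C:2]1(C)[CH2:3][S:8][O:5][C@@H:6]1C(F)(F)F`, and the formyl member as `[CH2:3]=[S+:8][O-:5].C[C:2](C)=[CH:6]C=O>>C[C:2]1(C)[CH2:3][S:8][O:5][C@@H:6]1C=O`. Both start from the same partner, `[CH2:3]=[S+:8][O-:5]`, which carries a positive formal charge on S8 and a negative one on O5. Its methylene end C3 meets C2, the alkene carbon with two methyl groups, while O5 meets C6. C3-C2 and O5-C6 form, and a five-membered ring closes through C2, C3, S8, O5 and C6. The drawn double bonds C3-S8 and C2-C6 each drop to a single bond. The one change sits on C6, an atom that gains a bond: a trifluoromethyl group in one member and a formyl group in the other. In the product this group stands on the ring carbon between O5 and C2.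

From the structures the forecaster reasoned that the formyl group would pull electron density out of the double bond through its pi system. It expected this pull to put positive character on C2 and give the methylene end of the partner a well-matched target. The forecaster thought that the trifluoromethyl group would spread its withdrawal over both alkene carbons. The forecaster also judged that this group would take up more room at C6 than a formyl group. The forecaster concluded that the formyl member would have the lower barrier.

The level is ωB97M-V/def2-TZVP//B3LYP-D3(BJ)/def2-SVP in the gas phase and the energies are given in electronic energy, unless something else is named; a barrier is counted from the separated molecules. The blind forecast that the formyl member would have the lower barrier holds: the barrier in electronic energy above the separated molecules at ωB97M-V/def2-TZVP//B3LYP-D3(BJ)/def2-SVP in the gas phase for the trifluoromethyl member, 23.9 kcal/mol, is higher than that for the formyl member, 21.2 kcal/mol. On the size of the gap, the blind forecast of 3.0 kcal/mol for the gap by which the formyl member would lie below the other, both barriers taken in electronic energy above the separated molecules at ωB97M-V/def2-TZVP//B3LYP-D3(BJ)/def2-SVP in the gas phase, came out 0.3 kcal/mol too large, which counts as a hit. Set side by side, the barrier in electronic energy above the separated molecules at ωB97M-V/def2-TZVP//B3LYP-D3(BJ)/def2-SVP in the gas phase of the trifluoromethyl member lies 2.7 kcal/mol above that of the formyl member.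

At each transition state the reacting atoms form a ring of five atoms; the shape is exo in both members, and s-cis in the formyl member. Charges are IAO charges and bond orders are Wiberg bond orders in the IAO basis, at B3LYP-D3(BJ)/def2-SVP. Attention turns to O5-C6, the new bond at the carbon that bears the varied group. For this bond, the share of its change in bond order that O5-C6 has made at the transition state of the formyl member, 26%, is smaller than that at the transition state of the trifluoromethyl member, 32%. At the other alkene carbon, the share of its change in bond order that C3-C2 has made at the transition state of the formyl member, 51%, is larger than that at the transition state of the trifluoromethyl member, 41%. Within the formyl member, at the transition state of the formyl member, O5-C6 is less advanced than C3-C2. On C2 itself, the charge on C2 at the transition state of the trifluoromethyl member, 0.03 e, is more negative than that at the transition state of the formyl member, 0.06 e. At the remaining reacting atoms, the two members are about the same in the charge on C3, the charge on O5 and the charge on C6, all at the transition state. Along the path, the transition state is early in both members. At the end of the step, the reaction energy in electronic energy between the separate, relaxed molecules of the two sides at ωB97M-V/def2-TZVP//B3LYP-D3(BJ)/def2-SVP in the gas phase for the formyl member, -31.2 kcal/mol, is higher than that for the trifluoromethyl member, -33.4 kcal/mol. For comparison, the barrier in electronic energy above the separated molecules at B3LYP-D3(BJ)/def2-SVP in the gas phase for the trifluoromethyl member, 11.5 kcal/mol, is higher than that for the formyl member, 9.6 kcal/mol.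

Does the progress of C3-C2 go along with the barrier in this pair?

In this pair the lower barrier in electronic energy above the separated molecules at ωB97M-V/def2-TZVP//B3LYP-D3(BJ)/def2-SVP in the gas phase goes with the larger share of its change in bond order that C3-C2 has made at the transition state.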